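`CC(C)O[C:7](=[O:10])[CH:2]=[C:9]=[O:5].FC(F)(F)[C:8]#[CH:3]>>CC(C)O[c:7]1[o:10][cH:3][c:8](C(F)(F)F)[c:9](=[O:5])[cH:2]1`

`CC(C)O[C:7](=[O:10])[CH:2]=[C:9]=[O:5].C[C:8]#[CH:3]>>CC(C)O[c:7]1[o:10][cH:3][c:8](C)[c:9](=[O:5])[cH:2]1`

Taken from left to right as drawn, the one reaction is a [4+2] cycloaddition of an alpha-oxoketene with an alkyne to a 4H-pyran-4-one and so is the other.

Both reactions start from one and the same molecule on the left-hand side, the alpha-oxoketene that carries an isopropyl ester: C2 bears one hydrogen and links the ketene carbon C9, double-bonded to O5, to the ester carbon C7, double-bonded to O10 and joined to the isopropoxy oxygen. The second molecule on the left-hand side is in each case a terminal alkyne, with a hydrogen on C3 and a substituent on C8. The right-hand side of each reaction is one molecule, a six-membered ring that runs O10, C3, C8, C9, C2, C7 and back to O10, with the isopropoxy group on C7 and O5 as the carbonyl oxygen on C9. Two bonds are new on the right-hand side: O10-C3 forms, and C9-C8 forms. No bond between two atoms is gone. O10-C7 drops to a single bond, C2-C9 drops to a single bond, the triple bond C3-C8 becomes a double bond, and C7-C2 rises to a double bond. The one group that is changed is the substituent on C8: a trifluoromethyl group in the trifluoromethyl member, a methyl group in the methyl member. On the left-hand side it stands on the alkyne carbon C8, an atom whose bonds change; on the right-hand side it stands on the same atom, now a ring carbon bonded to C3 and C9.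

The four numbers rest on the structures optimised in the gas phase; for both members the reaction energy is taken between the separate, relaxed molecules of the two sides, right-hand side less left-hand side; the reaction energies compared are electronic ones, from the single level B3LYP-D3(BJ)/def2-SVP; lower means more negative or less positive, and a lower member is named only where the two differ by more than 1.0 kcal/mol.

In the gas phase the reaction energy of the trifluoromethyl member is -53.8 kcal/mol and that of the methyl member -48.1 kcal/mol; the difference comes to 5.7 kcal/mol, and the lower value belongs to the trifluoromethyl member.

For the reaction energy in a conductor-like polarizable continuum model of acetonitrile the calculation returns -56.0 kcal/mol for the trifluoromethyl member and -48.7 kcal/mol for the methyl member; the difference comes to 7.3 kcal/mol, and the lower value belongs to the trifluoromethyl member.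

The difference, the methyl member's reaction energy less the trifluoromethyl member's, is itself a reaction energy: that of a formal exchange, the methyl member's reaction run forwards and the trifluoromethyl member's run backwards.

Putting the conductor-like model of acetonitrile in place of the gas phase shifts the trifluoromethyl member's reaction energy by -2.2 kcal/mol and the methyl member's by -0.6 kcal/mol: the difference goes from +5.7 kcal/mol to +7.3 kcal/mol, a change of 1.6 kcal/mol.

In this class, where 333 pairs of 229 reactions are counted, by size, reaction energies shift by 0.9 kcal/mol in the median and differences change by 0.4 kcal/mol; eight in ten differences change by no more than 1.1 kcal/mol; a lower member is named in the gas phase in 217 pairs; in the conductor-like model of acetonitrile that member stays lower in 196, gives way in 1, and the call is too close in 20; this pair was itself counted.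

Given a further pair from this class, the difference in the gas phase is kept as the estimate in the conductor-like model of acetonitrile, with 1.1 kcal/mol either way covering eight cases out of ten; of the 217 ranked pairs the ranking survives in 196; the 0.4 kcal/mol of a difference compares with 0.9 kcal/mol for a reaction energy on its own: at least double; whether the continuum model is right in itself, these counts do not say.

For this pair the rule is off by 1.6 kcal/mol, a miss outside the 1.1 kcal/mol that covers eight pairs in ten; and the trifluoromethyl member keeps the lower reaction energy from the gas phase to the conductor-like model of acetonitrile.

How often such an estimate holds was counted on some computed cases of the class; for further cases it may hold less often.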